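`COC/[C:9](=[C:2](\C)[CH-:7][N+:3]#[C:6]C)[CH3:1]`

Two bonds carry this step, H1-C1 and H1-C6, and the reaction reads `COC/[C:9](=[C:2](\C)[CH-:7][N+:3]#[C:6]C)[CH3:1]>>COC[C:9](/[C:2](C)=[CH:7]\[N:3]=[CH:6]\C)=[CH2:1]`. On the left, C1 is a methyl carbon on C9, and C9 also bears the methoxymethyl arm. C9 is double-bonded to C2, which holds another methyl group and C7, drawn with a minus charge. C7 is joined to N3, drawn with a plus charge, and a triple bond links N3 to C6, which carries a methyl group of its own. The product shows neither charge. H1 leaves C1 and ends up on C6: H1-C1 breaks and H1-C6 forms. Along the chain, C1-C9 rises to a double bond, C9-C2 drops to a single bond, C2-C7 rises to a double bond, and N3-C6 drops to a double bond.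

The step drawn here, read from left to right, is a [1,6] shift of hydrogen from a methyl group, cis to the dipole on the far carbon of the vinyl group, to the nitrile carbon of a C-vinyl nitrile ylide, giving a 2-azatriene.

How high is the saddle point between these two structures? And which number belongs in my notebook, when one saddle point can be quoted in several kinds of energy?

The setting, unless another is named: electronic energy, ωB97M-V/def2-TZVP//B3LYP-D3(BJ)/def2-SVP, the gas phase, with a barrier measured from the reactant at its lowest located minimum. Counted that way, the hydrogen transfer faces a barrier that comes to 13.5 kcal/mol in electronic energy above the reactant at its lowest located minimum at ωB97M-V/def2-TZVP//B3LYP-D3(BJ)/def2-SVP in the gas phase.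

That number leaves out the vibrations. Zero-point energy is the vibrational energy that every molecule keeps even at the bottom of its potential well. With that term included, the step has a barrier that comes to 11.6 kcal/mol in electronic energy with zero-point energy above the reactant at its lowest located minimum at ωB97M-V/def2-TZVP//B3LYP-D3(BJ)/def2-SVP in the gas phase. What does the same swap do at the level used for the geometry? The barrier, counted from the reactant at its lowest located minimum, falls by 1.9 kcal/mol when electronic energy with zero-point energy takes the place of electronic energy at B3LYP-D3(BJ)/def2-SVP in the gas phase.

Enthalpy is the next entry on the list. Here the step shows a barrier that comes to 10.5 kcal/mol in enthalpy above the reactant at its lowest located minimum at ωB97M-V/def2-TZVP//B3LYP-D3(BJ)/def2-SVP in the gas phase. At the geometry level, the barrier, counted from the reactant at its lowest located minimum, falls by 3.0 kcal/mol when enthalpy takes the place of electronic energy at B3LYP-D3(BJ)/def2-SVP in the gas phase.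

Free energy comes next, and the step carries a barrier that comes to 14.1 kcal/mol in free energy (harmonic, 1 atm) above the reactant at its lowest located minimum at ωB97M-V/def2-TZVP//B3LYP-D3(BJ)/def2-SVP in the gas phase. Once again the geometry level gets its own check: the barrier, counted from the reactant at its lowest located minimum, moves by 0.6 kcal/mol when free energy (harmonic, 1 atm) takes the place of electronic energy at B3LYP-D3(BJ)/def2-SVP in the gas phase: the two values count as about the same.

The low vibrational modes are the next choice to make. Treated the other way, they give the step a barrier that comes to 13.1 kcal/mol in free energy (low modes after Grimme, 1 atm) above the reactant at its lowest located minimum at ωB97M-V/def2-TZVP//B3LYP-D3(BJ)/def2-SVP in the gas phase. For the same comparison at the geometry level, the barrier, counted from the reactant at its lowest located minimum, moves by 0.4 kcal/mol when free energy (low modes after Grimme, 1 atm) takes the place of electronic energy at B3LYP-D3(BJ)/def2-SVP in the gas phase: the two values count as about the same.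

The standard state is the remaining choice. With it switched, the harmonic treatment shows a barrier that comes to 14.1 kcal/mol in free energy (harmonic, 1 M) above the reactant at its lowest located minimum at ωB97M-V/def2-TZVP//B3LYP-D3(BJ)/def2-SVP in the gas phase. The treatment of the low modes shows a barrier that comes to 13.1 kcal/mol in free energy (low modes after Grimme, 1 M) above the reactant at its lowest located minimum at ωB97M-V/def2-TZVP//B3LYP-D3(BJ)/def2-SVP in the gas phase.

That leaves the question of where the step leads. The step has a reaction energy of -26.8 kcal/mol in electronic energy between the minima at the two ends of the path at ωB97M-V/def2-TZVP//B3LYP-D3(BJ)/def2-SVP in the gas phase. It shows a reaction energy of -21.6 kcal/mol in electronic energy between the minima at the two ends of the path at B3LYP-D3(BJ)/def2-SVP in the gas phase.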